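Exam question: for the step `COC(=O)[C:1](C#N)=[N+:7]=[N-:3].CC(=O)[C:2](C)=[CH2:6]>>COC(=O)[C@:1]1(C#N)[N:7]=[N:3][C@:2](C)(C(C)=O)[CH2:6]1`, state which bonds change, where the transition state lies on the path, and how high the barrier is.

The ring of atoms in which the bonds change has five members. Read around, they run C1, N7, N3, C2, C6 and back to C1. C1 is the diazo carbon. It carries the ester group and the cyano group and is doubly bonded to N7, which bears the formal positive charge. N7 is doubly bonded to the terminal nitrogen N3, which bears the formal negative charge. C2 is the inner alkene carbon. It carries a methyl group and an acetyl group and is doubly bonded to the methylene end C6.

Two bonds form: C1-C6 and N3-C2. C1-N7 drops to a single bond, and C6-C2 drops to a single bond as well. In the drawing, N7 and N3 are doubly bonded on both sides of the arrow. The formal charges are gone from the drawn product, and C6 stands in its ring between C1 and C2. The ester, cyano, methyl and acetyl groups stay as drawn, now attached to ring atoms.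

The step drawn here, read from left to right, is a 1,3-dipolar cycloaddition of a diazo compound to an alkene.

The answer now needs numbers from the calculation. Here the level is B3LYP-D3(BJ)/def2-SVP in the gas phase, energies are told in electronic energy and a barrier is measured from the complex of the two partners, save where something else is named. By bond order is meant the Wiberg bond order in the IAO basis, by charge the IAO charge.

How far apart do C1 and C6 stand, and N3 and C2, near the start of the stretch in which the bonds change? At 1% of the stretch of the path in which the bonds change, the electronic energy at B3LYP-D3(BJ)/def2-SVP in the gas phase is 9.4 kcal/mol above the complex of the two partners, with C1-C6 at 2.58 Å (bond order 0.06), N3-C2 at 2.61 Å (0.04).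

Where does the transition state lie? 38% of the stretch of the path in which the bonds change lies before the transition state.

How far have the two forming bonds changed at that saddle point? At the transition state the two forming bonds stand, on average, at 35% of their change in bond order; under 40% counts as early and over 60% as late, so it is early; the per cent of the stretch measures something else, the place on the way.

How high is the barrier? The calculation finds a barrier of 19.6 kcal/mol at B3LYP-D3(BJ)/def2-SVP in the gas phase, in electronic energy, above the complex of the two partners. Beside it stands a barrier of 22.3 kcal/mol at ωB97M-V/def2-TZVP//B3LYP-D3(BJ)/def2-SVP in the gas phase, in electronic energy, above the complex of the two partners.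

The path has a single stage.

How do C1-C6 and N3-C2 stand once the path is past the transition state? At 75% of the stretch of the path in which the bonds change, the electronic energy at B3LYP-D3(BJ)/def2-SVP in the gas phase is 2.7 kcal/mol above the complex of the two partners, with C1-C6 at 1.67 Å (bond order 0.87), N3-C2 at 1.92 Å (0.66).

From the point at 75% of that stretch the energy has 17.6 kcal/mol yet to fall to the minimum at the product end of the path. The step as a whole comes out with a -14.9 kcal/mol reaction energy at B3LYP-D3(BJ)/def2-SVP in the gas phase, in electronic energy, between the minima at the two ends of the path. B3LYP-D3(BJ)/def2-SVP puts this step's reaction energy too high: on the same geometries ωB97M-V/def2-TZVP gives -24.2 kcal/mol.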